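What has to be made and broken in `O=c1o[cH:4][c:8](-c2ccccc2)[cH:5][cH:6]1.FC(F)(F)[C:9]#[CH:3]>>O=C1O[C@@H:4]2[C:8](c3ccccc3)=[CH:5][C@H:6]1[C:9](C(F)(F)F)=[CH:3]2`, and how far does its barrier depend on the kind of calculation?

Two bonds have to be made, C6-C9 and C4-C3; all the other bonds that change keep their two atoms joined. As drawn, from left to right, this step is a Diels-Alder reaction of a 2-pyrone with an alkyne.

Take the pyrone as drawn, `O=c1o[cH:4][c:8](-c2ccccc2)[cH:5][cH:6]1`. It is a six-membered ring holding one ring oxygen and, bonded to that oxygen, a carbonyl carbon. The other four ring atoms run C4, C8, C5, C6, and C6 closes back onto the carbonyl carbon. Read with localised bonds, the ring has one double bond between C4 and C8 and another between C5 and C6, joined by the single bond C5-C8. C4 bears a hydrogen and the ring oxygen, C8 bears a phenyl group, C5 bears a hydrogen, and C6 bears a hydrogen and the carbonyl carbon.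

The alkyne, `FC(F)(F)[C:9]#[CH:3]`, has just two reacting atoms: C9 bears the trifluoromethyl group and C3 bears a hydrogen. As drawn, C6, the ring carbon next to the carbonyl, joins C9, the alkyne carbon with the trifluoromethyl group. C4, the ring carbon next to the ring oxygen, joins C3, the alkyne carbon with the hydrogen.

C8-C4 and C6-C5 each drop to a single bond, C5-C8 rises to a double bond, and the triple bond C9-C3 drops to a double bond. In the product, `O=C1O[C@H:4]2[CH:3]=[C:9](C(F)(F)F)[C@@H:6]1[CH:5]=[C:8]2c1ccccc1`, the new ring is the six-membered carbon ring of C4, C8, C5, C6, C9 and C3, and the carbonyl carbon and ring oxygen now form a bridge across it from C6 to C4.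

On geometries from B3LYP-D3(BJ)/def2-SVP throughout: electronic energies in the gas phase, with barriers from the separated molecules. From B3LYP-D3(BJ)/def2-SVP to B3LYP-D3(BJ)/def2-TZVP this step's barrier goes from 14.9 kcal/mol to 18.6 kcal/mol: by +3.7 kcal/mol. The class's own record, 163 steps computed alike: a median move of +3.7 kcal/mol, eight of ten from +2.9 kcal/mol to +4.6 kcal/mol: this step lies inside that span. In eight of ten or more of these steps the class's median, added to the barrier at B3LYP-D3(BJ)/def2-SVP, gave the barrier at B3LYP-D3(BJ)/def2-TZVP to within 0.9 kcal/mol: on a next step of the class computed alike allow for that much. For this step the sum is 18.6 kcal/mol and the barrier at B3LYP-D3(BJ)/def2-TZVP 18.6 kcal/mol: 0.0 kcal/mol apart, within the allowance; with nothing added the two barriers lie 3.7 kcal/mol apart; this step is itself among the 163 steps counted.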